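How much does the barrier of this step differ from one level of theory to the next?

Let us start with the molecules and take them slowly. In `C1CC12[CH:9]=[CH:6][CH:7]=[CH:8]2.c1coc([CH:3]=[O:1])n1>>c1coc([C@H:3]2[C@@H:9]3C4(CC4)[C@@H:8]([CH:7]=[CH:6]3)[O:1]2)n1`, C8 and C9 are the two ends of the diene, and each is bonded to the same ring carbon, the one that also belongs to the three-membered ring. C6 and C7 form the middle of the diene and carry one hydrogen each. On the other molecule, C3 is the carbonyl carbon. It holds O1, one hydrogen and a five-membered ring containing one oxygen and one nitrogen, joined through the ring carbon between those two atoms.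

Now read the two sides against each other. C9-C3 forms and C8-O1 forms, so two bonds form. C3-O1 drops to a single bond. C9-C6 drops to a single bond, C7-C8 drops to a single bond, and C6-C7 rises to a double bond. The step drawn here, read from left to right, is a hetero-Diels-Alder reaction of a diene with a heterodienophile. At the saddle point the reacting atoms form a ring of six atoms, and this is the endo path.

The saddle point and the minima on both sides were optimised at B3LYP-D3(BJ)/def2-SVP, in the gas phase. Each of the other levels here is a single point on those geometries. That leaves two open questions. How far does the barrier shift at each of the other levels? And what becomes of the reaction energy at each of them? Unless something else is named, an energy here is an electronic energy at B3LYP-D3(BJ)/def2-SVP in the gas phase and a barrier is counted from the separated molecules.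

Take the shifts before the barriers themselves. Start with one functional on two basis sets: going from B3LYP-D3(BJ)/def2-SVP to M06-2X/6-311+G(d,p)//B3LYP-D3(BJ)/def2-SVP, in electronic energy in the gas phase, raises the barrier, counted from the separated molecules, by 2.1 kcal/mol. On its second basis set, going from B3LYP-D3(BJ)/def2-SVP to M06-2X/6-31G(d)//B3LYP-D3(BJ)/def2-SVP, in electronic energy in the gas phase, moves the barrier, counted from the separated molecules, by 0.0 kcal/mol: the two values count as about the same. Then comes another functional, again on two basis sets: going from B3LYP-D3(BJ)/def2-SVP to PBE0-D3(BJ)/def2-SVP//B3LYP-D3(BJ)/def2-SVP, in electronic energy in the gas phase, lowers the barrier, counted from the separated molecules, by 3.8 kcal/mol. On its second basis set, going from B3LYP-D3(BJ)/def2-SVP to PBE0-D3(BJ)/def2-TZVP//B3LYP-D3(BJ)/def2-SVP, in electronic energy in the gas phase, moves the barrier, counted from the separated molecules, by 0.8 kcal/mol: the two values count as about the same. Last comes a third functional: going from B3LYP-D3(BJ)/def2-SVP to ωB97X-D/6-311+G(d,p)//B3LYP-D3(BJ)/def2-SVP, in electronic energy in the gas phase, raises the barrier, counted from the separated molecules, by 3.4 kcal/mol.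

Now the barriers themselves, in that same order, with the geometry's own level at the head. Keeping the structures of the saddle point and of the minima on both sides as B3LYP-D3(BJ)/def2-SVP gave them, the barrier in electronic energy above the separated molecules in the gas phase is 16.6 kcal/mol at B3LYP-D3(BJ)/def2-SVP, 18.7 kcal/mol at M06-2X/6-311+G(d,p), 16.6 kcal/mol at M06-2X/6-31G(d), 12.8 kcal/mol at PBE0-D3(BJ)/def2-SVP, 15.8 kcal/mol at PBE0-D3(BJ)/def2-TZVP and 20.0 kcal/mol at ωB97X-D/6-311+G(d,p).

That leaves the second question, on the two ends of the path. The calculation assigns the step a -4.6 kcal/mol reaction energy between the separate, relaxed molecules of the two sides, in electronic energy at B3LYP-D3(BJ)/def2-SVP in the gas phase. Beside it stands a -7.6 kcal/mol reaction energy between the separate, relaxed molecules of the two sides, in electronic energy at M06-2X/6-311+G(d,p)//B3LYP-D3(BJ)/def2-SVP in the gas phase. Then comes a -11.4 kcal/mol reaction energy between the separate, relaxed molecules of the two sides, in electronic energy at M06-2X/6-31G(d)//B3LYP-D3(BJ)/def2-SVP in the gas phase. Next is a -13.6 kcal/mol reaction energy between the separate, relaxed molecules of the two sides, in electronic energy at PBE0-D3(BJ)/def2-SVP//B3LYP-D3(BJ)/def2-SVP in the gas phase. Behind that stands a -8.6 kcal/mol reaction energy between the separate, relaxed molecules of the two sides, in electronic energy at PBE0-D3(BJ)/def2-TZVP//B3LYP-D3(BJ)/def2-SVP in the gas phase. The series closes with a -6.3 kcal/mol reaction energy between the separate, relaxed molecules of the two sides, in electronic energy at ωB97X-D/6-311+G(d,p)//B3LYP-D3(BJ)/def2-SVP in the gas phase.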